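`[N-:9]=[N+:5]=[O:2].COC(=O)C[C:8]#[CH:4]`

The ring of atoms in which the bonds change has five members at the saddle point: O2, N5, N9, C8 and C4. The reaction as drawn is `[N-:9]=[N+:5]=[O:2].COC(=O)C[C:8]#[CH:4]>>COC(=O)C[c:8]1[n:9][n:5][o:2][cH:4]1`. As drawn, from left to right, this step is a 1,3-dipolar cycloaddition of nitrous oxide to an alkyne. Nitrous oxide, `[N-:9]=[N+:5]=[O:2]`, is an unbranched chain of three atoms: N9, the terminal nitrogen, carries the formal negative charge, N5 in the middle carries the formal positive charge, and O2 is double-bonded to N5 at the other end. The alkyne, `COC(=O)C[C:8]#[CH:4]`, is terminal: C4 bears one hydrogen and is triple-bonded to C8, and C8 bears a methylene group that links it to the methyl ester group. Two bonds form, O2-C4 and N9-C8, and each joins an end of the nitrous oxide chain to one alkyne carbon. Written with localised bonds, O2-N5 drops to a single bond and C4-C8 drops to a double bond. New in `COC(=O)C[c:8]1[n:9][n:5][o:2][cH:4]1` is a five-membered ring with no formal charges, in which C4 bears O2 and its hydrogen, and C8 bears N9 and the methylene group. B3LYP-D3(BJ)/def2-SVP, gas phase, for energies, geometries and harmonic frequencies alike; in this class two molecules meet at the saddle point, and both barriers count from the separated molecules. A barrier with zero-point energy is the electronic barrier plus the change in the energy that vibrations retain at absolute zero. +0.7 kcal/mol: that is the correction of this step, whose barrier is 23.4 kcal/mol in electronic energy and 24.1 kcal/mol with zero-point energy. Four in five corrections among 119 counted steps of this class fall between +0.5 kcal/mol and +0.7 kcal/mol; the median is +0.6 kcal/mol; the step told here lies at the upper end of that range. On a further step of the class add 0.6 kcal/mol to the electronic barrier and keep a margin of 0.1 kcal/mol: that held in at least four of five counted steps. Applied here the rule yields 24.0 kcal/mol, the calculation 24.1 kcal/mol; that leaves 0.1 kcal/mol, which is inside the margin.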